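What can be read off `N[CH2:6][CH:1](O)[N:9](O)[N:4]=[CH2:7]` before any energy is asked for? C1 bears a hydroxyl group and is bonded to N9 and to C6. C6 bears an amino group and the hydrogen H6. N9 bears a hydroxyl group of its own and is bonded to N4, and N4 is doubly bonded to the methylene carbon C7.

The products are `O/[N:9]=[N:4]/[CH3:7]` and `N/[CH:6]=[CH:1]\O`. To get there, C7-H6 forms, H6-C6 breaks and N9-C1 breaks. C1-C6 rises to a double bond, N9-N4 rises to a double bond, and C7-N4 drops to a single bond. Count the atoms that take part: C7, H6, C6, C1, N9 and N4. At the saddle point these reacting atoms form a ring of six.

A sceptic now asks what any energy quoted for this step refers to. The saddle point and the minima on both sides of it were optimised at B3LYP-D3(BJ)/def2-SVP, and every other level is a single point on those geometries. As for the convention, what follows is electronic energy at B3LYP-D3(BJ)/def2-SVP in the gas phase wherever nothing else is named, with each barrier counted from the minimum at the reactant end of the path.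

How much does the barrier move when the level changes, and which way? Begin with the dispersion term alone: at B3LYP-D3(BJ)/def2-SVP, in electronic energy, the D3(BJ) dispersion term moves the barrier, counted from the minimum at the reactant end of the path, by 0.1 kcal/mol, which counts as about the same. Then comes the next level by name: set against B3LYP-D3(BJ)/def2-SVP, M06-2X/def2-TZVP//B3LYP-D3(BJ)/def2-SVP raises the barrier, counted from the minimum at the reactant end of the path, by 7.5 kcal/mol, both in electronic energy in the gas phase. For the remaining level, set against B3LYP-D3(BJ)/def2-SVP, ωB97M-V/def2-TZVP//B3LYP-D3(BJ)/def2-SVP raises the barrier, counted from the minimum at the reactant end of the path, by 7.7 kcal/mol, both in electronic energy in the gas phase.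

What, then, are the barriers themselves? The calculation gives a barrier of 36.1 kcal/mol in electronic energy above the minimum at the reactant end of the path at B3LYP-D3(BJ)/def2-SVP in the gas phase. With the dispersion term left out it gives a barrier of 36.1 kcal/mol in electronic energy above the minimum at the reactant end of the path at B3LYP/def2-SVP//B3LYP-D3(BJ)/def2-SVP in the gas phase. Next the calculation gives a barrier of 43.7 kcal/mol in electronic energy above the minimum at the reactant end of the path at M06-2X/def2-TZVP//B3LYP-D3(BJ)/def2-SVP in the gas phase. The remaining single point gives a barrier of 43.9 kcal/mol in electronic energy above the minimum at the reactant end of the path at ωB97M-V/def2-TZVP//B3LYP-D3(BJ)/def2-SVP in the gas phase.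

And where do the two products lie relative to the starting molecule? The calculation gives a reaction energy in electronic energy between the minima at the two ends of the path at B3LYP-D3(BJ)/def2-SVP in the gas phase that comes to -7.3 kcal/mol. With the dispersion term left out there is a reaction energy in electronic energy between the minima at the two ends of the path at B3LYP/def2-SVP//B3LYP-D3(BJ)/def2-SVP in the gas phase that comes to -9.9 kcal/mol. Next comes a reaction energy in electronic energy between the minima at the two ends of the path at M06-2X/def2-TZVP//B3LYP-D3(BJ)/def2-SVP in the gas phase that comes to -3.8 kcal/mol. The remaining single point gives a reaction energy in electronic energy between the minima at the two ends of the path at ωB97M-V/def2-TZVP//B3LYP-D3(BJ)/def2-SVP in the gas phase that comes to -4.7 kcal/mol.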